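`CN(C)C(=O)[C:1]1(C)[O:4][NH:8]1`

Three atoms lie at the centre of this step: C1, O4 and N8, which at the saddle point form a ring of three reacting atoms. What do the drawn structures say about them? The reactant `CN(C)C(=O)[C:1]1(C)[O:4][NH:8]1` holds C1 bonded to both O4 and N8, and O4 bonded to N8. C1 also bears a methyl group and the carbonyl carbon of the dimethylamide group. In the product `CN(C)/C([O-])=[C:1](/C)[NH+:8]=[O:4]` the bond C1-O4 breaks, and O4 stays attached to N8 alone. The bond N8-O4 rises to a double bond, the bond from C1 to the amide carbon also becomes double, the amide C=O drops to a single bond, N8 takes a formal positive charge, and the amide oxygen takes a formal negative one. The whole step reads `CN(C)C(=O)[C:1]1(C)[O:4][NH:8]1>>CN(C)/C([O-])=[C:1](/C)[NH+:8]=[O:4]`.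

What has to be known before any height is quoted? The convention comes ahead of the numbers: energies are given in electronic energy at B3LYP-D3(BJ)/def2-SVP in the gas phase, unless something else is named, and a barrier is counted from the minimum at the reactant end of the path. The saddle point and the minima on both sides were optimised at B3LYP-D3(BJ)/def2-SVP, and each other level is a single point on those geometries.

How does the barrier differ once these structures are evaluated elsewhere? Two other levels were applied. For the one, set against B3LYP-D3(BJ)/def2-SVP, M06-2X/def2-TZVP//B3LYP-D3(BJ)/def2-SVP raises the barrier, counted from the minimum at the reactant end of the path, by 8.1 kcal/mol, both in electronic energy in the gas phase. For the other, set against B3LYP-D3(BJ)/def2-SVP, ωB97M-V/def2-TZVP//B3LYP-D3(BJ)/def2-SVP raises the barrier, counted from the minimum at the reactant end of the path, by 4.0 kcal/mol, both in electronic energy in the gas phase.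

With the shifts in hand, what are the heights themselves? In the same order of levels, on the geometries optimised at B3LYP-D3(BJ)/def2-SVP, the saddle point's and those of the minima on both sides, the barrier in electronic energy above the minimum at the reactant end of the path in the gas phase comes to 39.0 kcal/mol at B3LYP-D3(BJ)/def2-SVP, 47.1 kcal/mol at M06-2X/def2-TZVP and 43.1 kcal/mol at ωB97M-V/def2-TZVP.

And where does the product minimum lie against the reactant minimum? At the geometry's own level the calculation finds a -13.7 kcal/mol reaction energy in electronic energy between the minima at the two ends of the path at B3LYP-D3(BJ)/def2-SVP in the gas phase. The second level yields a -5.5 kcal/mol reaction energy in electronic energy between the minima at the two ends of the path at M06-2X/def2-TZVP//B3LYP-D3(BJ)/def2-SVP in the gas phase. The third comes out with a -6.1 kcal/mol reaction energy in electronic energy between the minima at the two ends of the path at ωB97M-V/def2-TZVP//B3LYP-D3(BJ)/def2-SVP in the gas phase.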